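How high is the barrier of this step, when I keep meeting several different numbers for it?

Start with the drawing: `COc1ccc([N:8]=[N+:9]=[N-:5])cc1.OC[C:2]#[CH:6]>>COc1ccc(-[n:8]2[n:9][n:5][cH:6][c:2]2CO)cc1`. N8 carries the methoxy-substituted aryl ring, and N5 is the free end of the azide, with N9 between them. C2 carries the hydroxymethyl group, and C6 is the alkyne end that bears a hydrogen. Two bonds must form, N8-C2 and N5-C6, and the product is a five-membered ring with the hydroxymethyl group on the ring atom next to the aryl-bearing nitrogen. As drawn, from left to right, this step is a 1,3-dipolar cycloaddition of an azide to an alkyne.

Now the expectation from the structures alone. The forecaster reasoned that both substituents are mild and that neither partner is strongly polarized. It expected a barrier close to that of an unactivated azide and a terminal alkyne. The forecaster reasoned that the hydroxymethyl group beside the aryl ring should raise the barrier a little. For the reaction energy, the forecaster reasoned that a triple bond and the azide's multiple bonds would give way to a ring with two new sigma bonds. It expected that to be strongly exothermic, with small penalties from the hydroxymethyl group beside the aryl ring and from lost conjugation between the aryl ring and the azide.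

For everything that follows, the level is ωB97M-V/def2-TZVP//B3LYP-D3(BJ)/def2-SVP in the gas phase, the energies are given in electronic energy and a barrier is counted from the separated molecules, unless something else is named. The calculation gives an 18.3 kcal/mol barrier above the separated molecules, in electronic energy at ωB97M-V/def2-TZVP//B3LYP-D3(BJ)/def2-SVP in the gas phase. On the height of this saddle point, the blind forecast of 25.0 kcal/mol for the barrier in electronic energy above the separated molecules at ωB97M-V/def2-TZVP//B3LYP-D3(BJ)/def2-SVP in the gas phase lies 6.7 kcal/mol over the calculated value.

That is one number of several, so take the kinds of energy in turn. Zero-point energy comes first, with a 19.0 kcal/mol barrier above the separated molecules, in electronic energy with zero-point energy at ωB97M-V/def2-TZVP//B3LYP-D3(BJ)/def2-SVP in the gas phase. The enthalpy of activation is the enthalpy difference between the transition state and the starting point: electronic energy plus zero-point and thermal vibrational energy and the pressure-volume term. Here that means an 18.6 kcal/mol barrier above the separated molecules, in enthalpy at ωB97M-V/def2-TZVP//B3LYP-D3(BJ)/def2-SVP in the gas phase. Free energy comes next, as a 31.0 kcal/mol barrier above the separated molecules, in free energy (harmonic, 1 atm) at ωB97M-V/def2-TZVP//B3LYP-D3(BJ)/def2-SVP in the gas phase. Treating the low modes differently yields a 32.0 kcal/mol barrier above the separated molecules, in free energy (low modes after Grimme, 1 atm) at ωB97M-V/def2-TZVP//B3LYP-D3(BJ)/def2-SVP in the gas phase. The standard state is the remaining choice. The harmonic treatment then shows a 29.1 kcal/mol barrier above the separated molecules, in free energy (harmonic, 1 M) at ωB97M-V/def2-TZVP//B3LYP-D3(BJ)/def2-SVP in the gas phase. With the low-mode treatment, the figure is a 30.1 kcal/mol barrier above the separated molecules, in free energy (low modes after Grimme, 1 M) at ωB97M-V/def2-TZVP//B3LYP-D3(BJ)/def2-SVP in the gas phase.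

Then ask where the count starts. Counted from the complex of the two partners the barrier in electronic energy at B3LYP-D3(BJ)/def2-SVP in the gas phase is 6.4 kcal/mol higher than counted from the separated molecules. One caution: in a basis of this size each partner borrows the other's basis functions once the two are close, which lowers the complex and the transition state by a few kcal/mol against the separated molecules (basis-set superposition). The climb comes out as a 23.4 kcal/mol barrier above the complex of the two partners, in electronic energy at ωB97M-V/def2-TZVP//B3LYP-D3(BJ)/def2-SVP in the gas phase. The free-energy counterpart is a 24.7 kcal/mol barrier above the complex of the two partners, in free energy (low modes after Grimme, 1 M) at ωB97M-V/def2-TZVP//B3LYP-D3(BJ)/def2-SVP in the gas phase.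

What remains is where the step leads. The path has a -66.4 kcal/mol reaction energy between the minima at the two ends of the path, in electronic energy at ωB97M-V/def2-TZVP//B3LYP-D3(BJ)/def2-SVP in the gas phase. The geometry's own method has a -64.5 kcal/mol reaction energy between the minima at the two ends of the path, in electronic energy at B3LYP-D3(BJ)/def2-SVP in the gas phase. The two sides have a -74.6 kcal/mol reaction energy between the separate, relaxed molecules of the two sides, in electronic energy at ωB97M-V/def2-TZVP//B3LYP-D3(BJ)/def2-SVP in the gas phase. The blind forecast of -55.0 kcal/mol for the reaction energy in electronic energy between the separate, relaxed molecules of the two sides at ωB97M-V/def2-TZVP//B3LYP-D3(BJ)/def2-SVP in the gas phase lies 19.6 kcal/mol over the calculated value.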